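`C[C@@H:3]([CH:2]=O)[CH2:7][O:5]N`

Notes to self on one gas-phase step, reading the drawing before anything else. C3 carries one hydrogen, a methyl group, the aldehyde carbon C2 and the methylene carbon C7. C2 keeps its carbonyl oxygen and one hydrogen. C7 is bonded to O5, and O5 carries an amino group. So the aldehyde sits on C3 and the amino group sits on O5, one atom along from C7.

The step as drawn: `C[C@@H:3]([CH:2]=O)[CH2:7][O:5]N>>C[CH:3]=[CH2:7].N[O:5][CH:2]=O`

On the right, C3 and C7 stand in `[CH2:7]=[CH:3]C` with the methyl group still on C3. O5 now links the amino group to C2 in `N[O:5][CH:2]=O`, and C2 still has its carbonyl oxygen. C3-C2 breaks, C7-O5 breaks, C2-O5 forms and C3-C7 rises to a double bond. In the reactant, C2, C3, C7 and O5 are a chain of three bonds, and the new bond joins the two ends of that chain. The reacting atoms form a ring of four at the transition state.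

From the structures one would expect this ring of four to be an unfavourable arrangement. The forecaster reasoned that the orbital phasing would keep the bond changes from running evenly, so that the barrier should be high. The forecaster argued that the amino group on O5 would make C7-O5 the weakest of the bonds that break. It also reasoned that O5 would be the natural nucleophile toward the aldehyde carbon C2. C7-O5 should stretch first and O5 should swing over toward C2. Charge should build on C7 and should be relieved as C3-C2 loosens. C2-O5 would close only at the end. The methyl group on C3 should leave the order of events unchanged. The forecaster concluded that the transition state should sit midway. The forecaster pictured a path in two stages of breaking and then forming with no minimum between them.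

Now the calculation. Conventions for everything below: the level is B3LYP-D3(BJ)/def2-SVP in the gas phase and the energies are given in electronic energy, unless something else is named; a barrier is counted from the minimum at the reactant end of the path. Also, by bond order is meant the Wiberg bond order in the IAO basis.

Three lengths to watch on the path are C2-O5, C3-C2 and C7-O5, each with its bond order. 26% into the stretch of the path in which the bonds change, the electronic energy at B3LYP-D3(BJ)/def2-SVP in the gas phase stands at 30.8 kcal/mol above the minimum at the reactant end of the path; C2-O5 is 1.95 Å long (bond order 0.22), C3-C2 is 1.58 Å long (0.90), C7-O5 is 1.58 Å long (0.84).

Next stop is the top of the barrier. Where does the transition state lie? The transition state comes at 57% of the stretch of the path in which the bonds change. Its height comes out as a 59.9 kcal/mol barrier in electronic energy above the minimum at the reactant end of the path at B3LYP-D3(BJ)/def2-SVP in the gas phase. Beside it stands a 63.0 kcal/mol barrier in electronic energy above the minimum at the reactant end of the path at ωB97M-V/def2-TZVP//B3LYP-D3(BJ)/def2-SVP in the gas phase. On the height, the blind forecast of 55.0 kcal/mol for the barrier in electronic energy above the minimum at the reactant end of the path at B3LYP-D3(BJ)/def2-SVP in the gas phase was 4.9 kcal/mol too low. The blind forecast that the transition state would be central holds: judged by how far the bond changes have come, the transition state is central.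

Next question for these notes: do the bonds change together or one after the other? Each of the three has its own midpoint along the stretch. C2-O5 reaches half of its change at 53% of the stretch of the path in which the bonds change, C3-C2 reaches half of its change at 57% of that stretch, and C7-O5 reaches half of its change at 51% of that stretch. As to the sequence, the blind forecast that C7-O5 would change before C2-O5 along the path stays open: the calculation does not settle it. The forecast that the path would run in two stages does not hold: the path has a single stage.

Past the transition state, the same three bonds are the thing to check again. 75% into the stretch of the path in which the bonds change, the electronic energy at B3LYP-D3(BJ)/def2-SVP in the gas phase stands at 45.2 kcal/mol above the minimum at the reactant end of the path; C2-O5 is 1.46 Å long (bond order 0.84), C3-C2 is 2.20 Å long (0.14), C7-O5 is 2.15 Å long (0.07). At 75% of that stretch the path is not yet at its end: the energy there lies 45.0 kcal/mol above the minimum at the product end of the path. The calculation finds a 0.2 kcal/mol reaction energy in electronic energy between the minima at the two ends of the path at B3LYP-D3(BJ)/def2-SVP in the gas phase.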